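`O=[C:6]=[C:7](F)F.CC(C)(C)[C:3]#[CH:8]`

The bonds I have to make are C7-C3 and C6-C8, in `O=[C:6]=[C:7](F)F.CC(C)(C)[C:3]#[CH:8]>>CC(C)(C)[C:3]1=[CH:8][C:6](=O)[C:7]1(F)F`. No bond has to break outright. C7-C6 drops to a single bond, and in the product C8-C3 is the double bond of the ring. On one side sits `O=[C:6]=[C:7](F)F`, where C6 carries the oxygen and C7 the two fluorines. On the other side sits `[CH:8]#[C:3]C(C)(C)C`, with a hydrogen on C8 and the tert-butyl group on C3. Each new bond joins one carbon of the first molecule to one carbon of the second: C7 goes to C3, and C6 goes to C8. The product, `CC(C)(C)C1=CC(=O)C1(F)F`, has a four-membered ring.

The comparison swaps one thing. The tert-butyl group on C3 gives way to a chlorine atom, in `O=[C:6]=[C:7](F)F.Cl[C:3]#[CH:8]>>O=[C:6]1[C:7](F)(F)[C:3](Cl)=[CH:8]1`. The partner there is `[CH:8]#[C:3]Cl`, and the product is `O=[C:6]1[CH:8]=[C:3](Cl)[C:7]1(F)F`. The group that changes sits directly on C3, an atom that takes on a new bond, the one from C7.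

That leaves some plain questions. What does the swap do to the barrier? Does the bond landing on C3 come further in one member than in the other? Does the charge on C3 shift, and does the step end at a different energy?

On the energies, the level is ωB97M-V/def2-TZVP//B3LYP-D3(BJ)/def2-SVP in the gas phase and the energies are given in electronic energy, unless something else is named; a barrier is counted from the separated molecules. Going from the chloro member to the tert-butyl member lowers the barrier in electronic energy above the separated molecules at ωB97M-V/def2-TZVP//B3LYP-D3(BJ)/def2-SVP in the gas phase by 6.3 kcal/mol, from 10.9 kcal/mol to 4.6 kcal/mol.

Now the two transition states, bond by bond. Here by bond order is meant the Wiberg bond order in the IAO basis, by charge the IAO charge, at B3LYP-D3(BJ)/def2-SVP. The transition state is early in both members. I start from the bond that ends on the changed carbon, C7-C3, and set it beside C6-C8, the bond at the end carrying the hydrogen. Which of the two has come further in each member? At the transition state of the chloro member, C6-C8 is further along than C7-C3, and at the transition state of the tert-butyl member, C6-C8 is further along than C7-C3.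

Then the carbon that carries the group: the charge on C3 at the transition state of the chloro member, -0.04 e, is more negative than that at the transition state of the tert-butyl member, 0.08 e. For the remaining reacting atoms and the bonds as a whole, the two members are about the same in the mean share of their change in bond order that the two forming bonds have made, the charge on C7, the charge on C6, the charge on C8 and the synchronicity, all at the transition state.

At the end of the step, with each ring closed, the reaction energy in electronic energy between the separate, relaxed molecules of the two sides at ωB97M-V/def2-TZVP//B3LYP-D3(BJ)/def2-SVP in the gas phase for the chloro member, -78.0 kcal/mol, is lower than that for the tert-butyl member, -74.8 kcal/mol.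

And what do the barriers look like with the method that produced the geometries? The barrier in electronic energy above the separated molecules at B3LYP-D3(BJ)/def2-SVP in the gas phase for the tert-butyl member, 0.0 kcal/mol, is lower than that for the chloro member, 5.3 kcal/mol.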